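`C[C:9](=[O:8])/[CH:5]=[CH:7]\[O:2][CH:1]=O>>C/[C:9]([O:8][CH:1]=O)=[CH:5]/[CH:7]=[O:2]`

`C[C:9](=[O:8])/[CH:5]=[CH:7]\[O:2][C:1](=O)c1ccccc1>>C/[C:9]([O:8][C:1](=O)c1ccccc1)=[CH:5]/[CH:7]=[O:2]`

As drawn, from left to right, either reaction is a 1,5-shift of an acyl group between the two oxygens of an enol ester of a 1,3-dicarbonyl compound.

The single change between the two structures stands on C1: the hydrogen member carries a hydrogen atom there, the phenyl member a phenyl ring. C1 is the carbonyl carbon of the migrating acyl group, a formyl group in the hydrogen member and a benzoyl group in the phenyl member. C1 exchanges one oxygen partner for another, and the varied group is bonded directly to this reacting atom. Everything else is common to both members. Each reactant contains a methyl ketone, with C9 as its carbonyl carbon and O8 as its carbonyl oxygen, joined through C9-C5 to the C5-C7 double bond; C7 bears O2, and O2 bears C1. C9 and O2 stand cis across that double bond. The chain O8, C9, C5, C7, O2 links the two oxygens: O8-C1 forms and O2-C1 breaks. In the same step, C7-O2 rises to a double bond, C5-C7 drops to a single bond, C9-C5 rises to a double bond and O8-C9 drops to a single bond. Each product is again an enol ester, now with C1 on O8: C9 bears the methyl group and O8, and C7 with O2 forms an aldehyde group.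

Both levels are asked on one set of geometries, optimised at B3LYP-D3(BJ)/def2-SVP; a barrier means, for both members, the height above the reactant at its lowest located minimum; gaps of 1.0 kcal/mol or less are left uncalled; every barrier below is an electronic energy in the gas phase.

The hydrogen member comes to a barrier of 15.1 kcal/mol at B3LYP/def2-SVP, the phenyl member to one of 21.3 kcal/mol; the hydrogen member's is the lower by 6.2 kcal/mol.

The hydrogen member's barrier stands at 14.5 kcal/mol and the phenyl member's at 19.5 kcal/mol at B3LYP-D3(BJ)/def2-SVP; the gap is 5.0 kcal/mol, and the lower barrier is the hydrogen member's.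

The change from B3LYP/def2-SVP to B3LYP-D3(BJ)/def2-SVP moves the hydrogen member's barrier by -0.6 kcal/mol and the phenyl member's by -1.8 kcal/mol; the gap between the two, counted as the phenyl member's barrier less the hydrogen member's, changes from +6.2 kcal/mol to +5.0 kcal/mol, by 1.2 kcal/mol.

Over 311 counted pairs, made of 235 reactions of this class, barriers move by 0.6 kcal/mol in the median, gaps by 0.2 kcal/mol, each taken without its sign; in eight of ten pairs the gap moves by 1.0 kcal/mol at most; counted over the 179 pairs whose gap is called at B3LYP/def2-SVP: the same order at B3LYP-D3(BJ)/def2-SVP in 159, the other order in none, too close to call in 20; the count holds this pair too.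

Turning to a further pair of the class, the gap at B3LYP-D3(BJ)/def2-SVP is estimated as the gap at B3LYP/def2-SVP, plus or minus 1.0 kcal/mol in eight cases of ten; the barriers themselves move at least twice as far: 0.6 kcal/mol in the median against 0.2 kcal/mol; none of these numbers says how accurate either level is.

This pair's own move of the gap, 1.2 kcal/mol, lies beyond the 1.0 kcal/mol of eight in ten; and the order stands: the lower barrier is the hydrogen member's at B3LYP/def2-SVP and at B3LYP-D3(BJ)/def2-SVP.

How often such an estimate holds was counted on some computed cases of the class; for further cases it may hold less often.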